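Bonds to track by label in `C[S@:7]([CH2:5][CH3:3])=[O:2]>>[CH2:3]=[CH2:5].C[S:7][OH:2]`: H3-O2 is new, H3-C3 and C5-S7 are gone. The step drawn here, read from left to right, is a sulfoxide syn elimination. The left side is one neutral molecule, ethyl methyl sulfoxide. Its sulfur, S7, is a stereocentre as drawn and carries three groups: a methyl group, the oxygen O2 on a double bond, and an ethyl group attached at its methylene carbon C5. The other end of that ethyl group is C3, a methyl carbon bearing H3. The right side has two molecules. One is ethene, built from C3 and C5, and there C3-C5 rises to a double bond. The other is methanesulfenic acid, where S7 carries a methyl group and O2 on a single bond, and O2 bears the former H3.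

Both levels are run on one set of geometries, from B3LYP-D3(BJ)/def2-SVP; reaction energies are differences between the separate, relaxed molecules of the two sides; the comparison is of electronic energies in the gas phase. The reaction energy of this step is 14.3 kcal/mol at B3LYP-D3(BJ)/def2-SVP, 20.8 kcal/mol at ωB97M-V/def2-TZVP; the shift is +6.5 kcal/mol. Among the 87 steps counted for this class, the median shift is +6.2 kcal/mol, with eight of ten between +4.6 kcal/mol and +7.3 kcal/mol; this step, one of those counted, lies inside that span. As to a further step of the class, add 6.2 kcal/mol to the value at B3LYP-D3(BJ)/def2-SVP, and the result estimates its reaction energy at ωB97M-V/def2-TZVP, with a margin of 1.6 kcal/mol (how far the span above reaches from its median); it is the shift's spread that the margin measures: how near either level comes to the true value is another matter. Worked on this step, 14.3 kcal/mol plus 6.2 kcal/mol makes 20.5 kcal/mol, against 20.8 kcal/mol at ωB97M-V/def2-TZVP, 0.3 kcal/mol away, inside the margin.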